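Bonds to make and break, labels from `FC(F)(F)O[C@@H:2]1[CH:3]=[CH:5][CH:4]=[CH:8]1>>FC(F)(F)O[C:2]1=[CH:3][CH:5]=[CH:4][CH2:8]1`: H2-C8 forms, H2-C2 breaks. The step drawn here, read from left to right, is a [1,5]-sigmatropic hydrogen shift.

Start with the reactant. It is a cyclopentadiene, a five-membered all-carbon ring, and going round the ring the atoms run C2, C3, C5, C4, C8 and back to C2. C3-C5 and C4-C8 are the two double bonds as drawn, and C5-C4 is the single bond between them. C2 is the one saturated ring atom. It is joined to C3 and to C8, so each of its ring neighbours is the end of a double bond, and its other two positions hold H2 and the trifluoromethoxy group, attached through oxygen. C3, C5, C4 and C8 each carry one hydrogen of their own and nothing else. The molecule is neutral and has no formal charges.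

The reacting hydrogen H2 starts on C2 and ends on C8, a ring atom directly bonded to C2. The ring's pi bonds shift with it. C3-C5 drops to a single bond and C4-C8 drops to a single bond, while C2-C3 rises to a double bond and C5-C4 rises to a double bond. One molecule goes in and one comes out, an isomer of the reactant with the same five-membered ring.

What is new in the product: the double bonds are C2-C3 and C5-C4, C2 bears the trifluoromethoxy group as its only substituent, and C8 is a methylene carbon holding the former H2 and its own hydrogen.

Barriers from the reactant at its lowest located minimum, in electronic energy, in the gas phase, on geometries optimised at B3LYP-D3(BJ)/def2-SVP. 25.2 kcal/mol at B3LYP/def2-SVP, 25.5 kcal/mol at B3LYP-D3(BJ)/def2-SVP: this step's barrier moves by +0.3 kcal/mol between the two. That move has a median of -1.2 kcal/mol in its class (502 steps computed alike) and runs from -2.9 kcal/mol to +0.6 kcal/mol in eight of ten: this step lies inside that span. In eight of ten or more of these steps the class's median, added to the barrier at B3LYP/def2-SVP, gave the barrier at B3LYP-D3(BJ)/def2-SVP to within 1.8 kcal/mol: on a next step of the class computed alike allow for that much. Held against this step: the sum, 24.0 kcal/mol, lies 1.5 kcal/mol from the barrier at B3LYP-D3(BJ)/def2-SVP, 25.5 kcal/mol: inside the allowance.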